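In `C/[CH:7]=[C:5](/C(N)=O)[N:1]=[CH2:8]` the reacting atoms form a chain of four: C7, C5, N1, C8. C7 is an alkene carbon that carries a methyl group and one hydrogen. C5, its partner in the double bond, carries the primary amide group and is singly bonded to N1. N1 in turn is doubly bonded to C8, a methylene end with nothing on it but two hydrogens.

The product `C[CH:7]1[CH2:8][N:1]=[C:5]1C(N)=O` holds the same four atoms in a four-membered ring. C7 and C8 are the two ends of the chain, so joining them closes the ring: C7-C8 forms. The other three bonds stay in place and shift their order. C7-C5 drops to a single bond, C5-N1 rises to a double bond, and C8-N1 drops to a single bond. The methyl group stays on C7 and the amide group on C5. At the saddle point the reacting atoms make up a ring of four atoms.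

Three things are open. Does the ring close in a single passage over one summit, or with a halt on the way? Where along the bond changes does the summit lie? How high is it?

Two conventions come before any number. For the energies, the level is B3LYP-D3(BJ)/def2-SVP in the gas phase and the energies are given in electronic energy, unless something else is named; a barrier is counted from the minimum at the reactant end of the path. For the bonds, by bond order is meant the Wiberg bond order in the IAO basis.

On the shape of the route, the path has a single stage.

Where is the summit, and how close have the two chain ends come there? The distance to watch is the one between the methyl-bearing carbon and the methylene end. In the calculation, at 56% of the stretch of the path in which the bonds change the electronic energy at B3LYP-D3(BJ)/def2-SVP in the gas phase is 44.3 kcal/mol above the minimum at the reactant end of the path, with C7-C8 at 2.15 Å (bond order 0.57). This point is the saddle point itself, and judged by how far the bond changes have come, the transition state is central.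

How high is the summit when it is stated as a barrier, and what does a second level make of the same geometry? The path's own level yields a barrier in electronic energy above the minimum at the reactant end of the path at B3LYP-D3(BJ)/def2-SVP in the gas phase that comes to 44.3 kcal/mol. Beside it stands a barrier in electronic energy above the minimum at the reactant end of the path at ωB97M-V/def2-TZVP//B3LYP-D3(BJ)/def2-SVP in the gas phase that comes to 43.1 kcal/mol.

What remains is the product side of the summit. The thing to look at there is again the contact between the two former chain ends, now close to the end of the stretch, and the energy that the closing ring still holds: at 95% of the stretch of the path in which the bonds change the electronic energy at B3LYP-D3(BJ)/def2-SVP in the gas phase is 22.8 kcal/mol above the minimum at the reactant end of the path, with C7-C8 at 1.77 Å (bond order 0.92).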